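In `c1coc([C@@H:8]([CH:6]=[CH2:1])[S:5][C:7]#[N:4])c1>>c1coc(/[CH:8]=[CH:6]\[CH2:1][N:4]=[C:7]=[S:5])c1` the bond to be made is N4-C1 and the bond to be broken is S5-C8. The step drawn here, read from left to right, is a [3,3]-sigmatropic rearrangement of an allylic cyanate or thiocyanate to an isocyanate or isothiocyanate. The reactant is an allylic thiocyanate, with S5 singly bonded to C8 and to C7, and C7 triply bonded to N4. C8 is a stereocentre as drawn: it bears one hydrogen, S5, a furan ring attached through the ring carbon next to oxygen, and a vinyl group made of C6 and C1, with C1 as the methylene end. The product is an open-chain isothiocyanate, with the furan ring on C8 and a methylene carbon, C1, bonded to N4. In the drawing, C6-C1 drops to a single bond and C8-C6 rises to a double bond. C7-S5 rises to a double bond, and N4-C7 changes from a triple to a double bond, leaving C7 with two double bonds. Across C8-C6, the furan ring and C1 stand on the same side as drawn. C8 now bears one hydrogen and is no longer a stereocentre. No atom on either side carries a formal charge. Both levels are run on one set of geometries, from B3LYP-D3(BJ)/def2-SVP; a reaction energy is the difference between the reactant and the product, each at its lowest located minimum; all energies are electronic energies in the gas phase. This step's reaction energy is -18.8 kcal/mol at B3LYP-D3(BJ)/def2-SVP and -8.6 kcal/mol at ωB97M-V/def2-TZVP; that is a shift of +10.2 kcal/mol. In this class, with 378 steps counted, the shift has its median at +5.6 kcal/mol; +2.3 kcal/mol to +8.8 kcal/mol holds eight of ten; this step, one of those counted, lies over that span. With a further step of this class in hand, the estimate of the reaction energy at ωB97M-V/def2-TZVP is the value at B3LYP-D3(BJ)/def2-SVP plus 5.6 kcal/mol; 3.3 kcal/mol is the margin (how far that span reaches from its median); that margin is on the change of level alone. Worked on this step, -18.8 kcal/mol plus 5.6 kcal/mol makes -13.2 kcal/mol; the calculation at ωB97M-V/def2-TZVP has -8.6 kcal/mol, 4.6 kcal/mol away, outside the margin.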